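`Fc1cc(F)cc([C:2]2=[CH:5][CH2:11][CH:4]=[CH:6][CH2:1]2)c1`

Start with the bonds that have to be made and broken: H11-H1, C11-H11 and C1-H1, all in `Fc1cc(F)cc([C:2]2=[CH:5][CH2:11][CH:4]=[CH:6][CH2:1]2)c1>>Fc1cc(F)cc(-[c:2]2[cH:5][cH:11][cH:4][cH:6][cH:1]2)c1.[H][H]`. The step drawn here, read from left to right, is a loss of dihydrogen from a cyclohexa-1,4-diene to an arene.

What do you have on the left? One molecule, `Fc1cc(F)cc([C:2]2=[CH:5][CH2:11][CH:4]=[CH:6][CH2:1]2)c1`, built on a six-membered carbon ring with two double bonds, C5-C2 and C6-C4. Which atoms lie between those double bonds? Two methylene carbons, C11 and C1. C11 is bonded to C5 and C4, and it bears H11 and a second hydrogen that carries no label. C1 is bonded to C6 and C2, and it bears H1 and likewise a second, unnamed hydrogen. Trace the ring and you find C11 and C1 joined through C5 and C2 on one side and through C4 and C6 on the other. C5, C4 and C6 each bear one hydrogen. What does C2 bear? It has no hydrogen; its substituent is a phenyl ring with two fluorine atoms, each meta to the bond that leads to C2.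

Now the changes. C11-H11 breaks and C1-H1 breaks, and the new bond H11-H1 forms, which gives the dihydrogen on the right, `[H][H]`. Does the carbon ring stay as it was? It does not: C11-C5, C11-C4, C2-C1 and C1-C6 gain double-bond character, while C5-C2 and C6-C4 lose double-bond character. What is new in `Fc1cc(F)cc(-[c:2]2[cH:5][cH:11][cH:4][cH:6][cH:1]2)c1`? The six-membered ring is now a benzene ring, C11 and C1 bear one hydrogen each, and C2 bears the difluorophenyl group.

Counted from the reactant at its lowest located minimum: electronic energies, gas phase, geometries from B3LYP-D3(BJ)/def2-SVP throughout. This step's barrier is 46.3 kcal/mol at B3LYP-D3(BJ)/def2-SVP and 49.6 kcal/mol at ωB97M-V/def2-TZVP: it moves by +3.3 kcal/mol. Among the 73 steps of its class computed alike the median move is +3.6 kcal/mol; between +3.2 kcal/mol and +4.0 kcal/mol lie eight of ten: this step lies inside that span. For a next step of this class computed alike: add the class's median to the barrier at B3LYP-D3(BJ)/def2-SVP and allow for 0.4 kcal/mol: so near the sum came to the barrier at ωB97M-V/def2-TZVP in eight of ten or more of these steps. Tried on this step: 49.9 kcal/mol expected, 49.6 kcal/mol found at ωB97M-V/def2-TZVP: off by 0.3 kcal/mol, inside the allowance.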